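Start with what sits on the reacting atoms of `CO[C:1]([O:6][C@H:9](c1cc(F)cc(F)c1)[CH:7]=[CH2:8])=[CH2:2]`. C1 carries a methoxy group and the terminal methylene C2, and it is tied through O6 to C9. C9 is a stereocentre that bears the difluorophenyl ring and the vinyl group C7-C8. The fluorines stand meta to the point of attachment. On the way to `CO[C:1](=[O:6])[CH2:2][CH2:8]/[CH:7]=[CH:9]/c1cc(F)cc(F)c1` the C2-C8 bond forms and the O6-C9 bond breaks. C1-O6 rises to a double bond, as does C9-C7. C2-C1 drops to a single bond, and so does C7-C8. The reacting atoms make a ring of six at the transition state, a chair.

The forecaster reasoned that the methoxy group on C1 would feed electrons into the reacting system and ease the shift. It thought that the aryl ring on C9 should steady the allyl part as the carbon-oxygen bond stretches, and that the meta fluorines would change the barrier very little. On the energy of the step, the forecaster argued that a true carbonyl group and a new carbon-carbon single bond should pay well. It expected the new alkene next to the aryl ring to add to that.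

How high is the climb, then? One convention before any number: barriers are counted from the reactant at its lowest located minimum; unless something else is named they are given in electronic energy, in the gas phase, at ωB97M-V/def2-TZVP//B3LYP-D3(BJ)/def2-SVP. The saddle point stands at a barrier of 23.1 kcal/mol in electronic energy above the reactant at its lowest located minimum at ωB97M-V/def2-TZVP//B3LYP-D3(BJ)/def2-SVP in the gas phase. The blind forecast of 27.0 kcal/mol for the barrier in electronic energy above the reactant at its lowest located minimum at ωB97M-V/def2-TZVP//B3LYP-D3(BJ)/def2-SVP in the gas phase was 3.9 kcal/mol too high.

That figure is bare electronic energy, and the same saddle point can be quoted in other kinds. With vibrations at rest counted in, going from electronic energy to electronic energy with zero-point energy at B3LYP-D3(BJ)/def2-SVP in the gas phase lowers the barrier, counted from the reactant at its lowest located minimum, by 1.4 kcal/mol. The enthalpy of activation is the heat content of the transition state minus that of the reactant, thermal terms included. For it, going from electronic energy to enthalpy at B3LYP-D3(BJ)/def2-SVP in the gas phase lowers the barrier, counted from the reactant at its lowest located minimum, by 1.6 kcal/mol. In free energy the chair gives a barrier of 22.8 kcal/mol in free energy (harmonic, 1 atm) above the reactant at its lowest located minimum at ωB97M-V/def2-TZVP//B3LYP-D3(BJ)/def2-SVP in the gas phase. Treating the soft vibrations with care leaves a barrier of 22.1 kcal/mol in free energy (low modes after Grimme, 1 atm) above the reactant at its lowest located minimum at ωB97M-V/def2-TZVP//B3LYP-D3(BJ)/def2-SVP in the gas phase. At the other standard state the calculation has a barrier of 22.1 kcal/mol in free energy (low modes after Grimme, 1 M) above the reactant at its lowest located minimum at ωB97M-V/def2-TZVP//B3LYP-D3(BJ)/def2-SVP in the gas phase.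

From where is the barrier counted? The path itself ends in a minimum of its own, and from there the climb is a barrier of 19.7 kcal/mol in electronic energy above the minimum at the reactant end of the path at ωB97M-V/def2-TZVP//B3LYP-D3(BJ)/def2-SVP in the gas phase.

Last, the energy of the whole step. The blind forecast of -21.0 kcal/mol for the reaction energy in electronic energy between the separate, relaxed molecules of the two sides at ωB97M-V/def2-TZVP//B3LYP-D3(BJ)/def2-SVP in the gas phase was 17.2 kcal/mol too high.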